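In `CC(C)(C)/[CH:7]=[CH:5]/[O:4][CH2:6]/[CH:1]=[CH:2]/C` a tert-butyl group stands on C7, and C7 is joined by a double bond to C5, which carries the oxygen O4. On the other side of O4 lies the methylene carbon C6, then C1, joined by a double bond to C2, and C2 bears a methyl group. C5, C6 and C1 carry hydrogens and no other substituent. The two groups of the chain therefore stand on its two terminal atoms, C7 and C2.

Those two atoms are the ones that meet. C7-C2 forms and O4-C6 breaks. C5-O4 rises to a double bond and C6-C1 rises to a double bond, while C7-C5 drops to a single bond and C1-C2 drops to a single bond. One bond forms, one breaks, and both substituents stand on the atoms of the new bond. The bond that breaks has neither group on its atoms. In the product, C5 belongs to an aldehyde group, C6 is the methylene end of a new terminal double bond, and C7 and C2 each hold four different groups.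

Two paths start from this one reactant. Both make and break the same bonds, and they go by the name of the shape that the ring of six reacting atoms takes at the transition state: boat or chair. The boat path leads to `[CH2:6]=[CH:1][C@H:2](C)[C@@H:7]([CH:5]=[O:4])C(C)(C)C` and the chair path to `[CH2:6]=[CH:1][C@@H:2](C)[C@@H:7]([CH:5]=[O:4])C(C)(C)C`, and these two products differ in the configuration at C2. How far have the bonds come on each path, how high is each barrier, and what sets the two transition states apart?

Take the boat path. Progress along it is told in bond order, and by bond order is meant the Wiberg bond order in the IAO basis, at B3LYP-D3(BJ)/def2-SVP. The optimised boat structure has 2.48 Å for C7-C2 and 2.10 Å for O4-C6 at the boat transition state. On average the two forming and breaking bonds stand at 51% of their change in bond order. Of the two bonds that are made and broken, at the boat transition state, O4-C6 is further along than C7-C2.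

Now the chair path, with the same questions. Its optimised structure has 2.42 Å for C7-C2 and 2.02 Å for O4-C6 at the chair transition state. On average the two forming and breaking bonds stand at 48% of their change in bond order. Here too the two bonds can be set against each other: at the chair transition state, O4-C6 is further along than C7-C2. And the place of the saddle point along the path? The transition state is central in both paths.

How high, then, is each barrier? Barriers are counted from the reactant at its lowest located minimum; unless something else is named they are given in electronic energy, in the gas phase, at ωB97M-V/def2-TZVP//B3LYP-D3(BJ)/def2-SVP. Going from the chair path to the boat path raises the barrier in electronic energy above the reactant at its lowest located minimum at ωB97M-V/def2-TZVP//B3LYP-D3(BJ)/def2-SVP in the gas phase by 4.4 kcal/mol, from 35.9 kcal/mol to 40.3 kcal/mol. Of the two routes, the chair path is favoured over the boat path, of the paths computed.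

What of the two products, which differ at one centre? In the calculation, the reaction energy in electronic energy between the separate, relaxed molecules of the two sides at ωB97M-V/def2-TZVP//B3LYP-D3(BJ)/def2-SVP in the gas phase on the chair path, -12.1 kcal/mol, and that on the boat path, -12.0 kcal/mol, are about the same.

Next, what sets the two saddle points apart, one question at a time. How do the distances of the new bond compare? Here C7-C2 at the chair transition state, 2.42 Å, is shorter than that bond at the boat transition state, 2.48 Å. And the bond that breaks? For that one, O4-C6 at the boat transition state, 2.10 Å, is longer than that bond at the chair transition state, 2.02 Å. What of the overall progress of these two bonds? The calculation has the mean share of their change in bond order that the two forming and breaking bonds have made at the chair transition state, 48%, and that at the boat transition state, 51%, are about the same. How evenly do the two bonds move on each path? Set side by side, the synchronicity at the chair transition state, 0.69, is larger than that at the boat transition state, 0.63.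

The functional used for the geometries yields its own pair of barriers, and there the barrier in electronic energy above the reactant at its lowest located minimum at B3LYP-D3(BJ)/def2-SVP in the gas phase on the boat path, 33.2 kcal/mol, is higher than that on the chair path, 30.1 kcal/mol.

Does the O4-C6 distance at the transition state go along with the barrier?

In this pair the lower barrier in electronic energy above the reactant at its lowest located minimum at ωB97M-V/def2-TZVP//B3LYP-D3(BJ)/def2-SVP in the gas phase goes with the shorter O4-C6 distance at the transition state.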